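`C[C:1](=[O:7])[O:4][C@H:3](c1cccc(F)c1)[CH3:8]`

H8-O7 has to form, and H8-C8 and C3-O4 have to break, in this reaction: `C[C:1](=[O:7])[O:4][C@H:3](c1cccc(F)c1)[CH3:8]>>C[C:1]([OH:7])=[O:4].Fc1cccc([CH:3]=[CH2:8])c1`. The step drawn here, read from left to right, is an ester pyrolysis (syn elimination of an acid from a carboxylic or carbonic ester). The starting material, `C[C:1](=[O:7])[O:4][C@@H:3]([CH3:8])c1cccc(F)c1`, is an acetate ester. On its acid side, C1 carries a methyl group, a double bond to O7 and a single bond to O4. On its alcohol side, O4 is joined to C3, a stereocentre as drawn. C3 also carries one hydrogen, the methyl carbon C8 and a benzene ring with a fluorine meta to C3. H8 is one of the three hydrogens on C8. The product side has two separate molecules: acetic acid, `C[C:1](=[O:4])[OH:7]`, and meta-fluorostyrene, `[CH2:8]=[CH:3]c1cccc(F)c1`. H8 passes from C8 to O7, the carbonyl oxygen of the ester, and O7 ends as the hydroxyl oxygen of the acid. O4 stays on C1, and C1-O7 drops to a single bond while O4-C1 rises to a double bond. C8-C3 rises to a double bond, which is the vinyl group of the styrene, with C8 as its methylene end. At the transition state, H8, C8, C3, O4, C1 and O7 make up a ring of six atoms.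

The energies are electronic, in the gas phase; a reaction energy is the difference between the separate, relaxed molecules of the two sides; only the level of the energy changes: the geometries are those of B3LYP-D3(BJ)/def2-SVP. This step's reaction energy is 19.2 kcal/mol at B3LYP-D3(BJ)/def2-SVP and 14.3 kcal/mol at B3LYP-D3(BJ)/def2-TZVP; that is a shift of -4.9 kcal/mol. Among the 220 steps counted for this class, the median shift is -5.3 kcal/mol, with eight of ten between -6.3 kcal/mol and -4.7 kcal/mol; among those counted, this step lies inside that span. Given a further step of the class, the reaction energy at B3LYP-D3(BJ)/def2-TZVP is estimated as the one at B3LYP-D3(BJ)/def2-SVP less 5.3 kcal/mol, allowing 1.0 kcal/mol, as far as that span reaches from the median; such a margin covers the move from one level to the other and says nothing of the error left at the second. This step by the rule: 19.2 kcal/mol less 5.3 kcal/mol comes to 13.9 kcal/mol; at B3LYP-D3(BJ)/def2-TZVP the calculation gives 14.3 kcal/mol; the difference, 0.4 kcal/mol, is inside the margin.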